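Student: When `C[N-][N+]#CC(F)(F)F` meets `C=C(C)C(C)=O`, what does the way to the ring look like, point by point?

Tutor: Let us begin at the reactant end, with both molecules still as drawn. With labels, the first partner is `C[N-:3][N+:7]#[C:4]C(F)(F)F`. It has a chain of three reacting atoms: N3, which carries a methyl group and the formal negative charge, then N7 with the formal positive charge, then C4, which bears the trifluoromethyl group. The second partner is `CC(=O)[C:9](C)=[CH2:5]`. Its carbon-carbon double bond joins C9, which holds a methyl group and the acetyl group, to the methylene end C5. The product is `CC(=O)[C@@:9]1(C)[C:4](C(F)(F)F)=[N:7][N:3](C)[CH2:5]1`, a ring of five atoms.

Now compare the two sides. Two new bonds are needed: C4-C9 forms, and N3-C5 forms. In the drawing, C4-N7 drops to a double bond and C9-C5 drops to a single bond. The reacting atoms at the saddle point make a ring of five, and the acetyl carbonyl group there is s-cis to the reacting C9-C5 double bond.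

That leaves three questions. Where on the path does the transition state lie? How far have the two new bonds come there? How high is the barrier?

Two conventions are needed to follow the path. On the bonds, bond orders are Wiberg bond orders in the IAO basis. On the energies, unless something else is named, an energy here is an electronic energy at B3LYP-D3(BJ)/def2-SVP in the gas phase, and a barrier is counted from the complex of the two partners.

Look now at the two gaps that have to close, from C4 to C9 and from N3 to C5, at the start of the stretch. 1% into the stretch of the path in which the bonds change, the electronic energy at B3LYP-D3(BJ)/def2-SVP in the gas phase stands at 3.3 kcal/mol above the complex of the two partners; C4-C9 is 2.71 Å long (bond order 0.05), N3-C5 is 2.65 Å long (0.07).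

Next, the position of the saddle point. In the calculation, the transition state lies at 31% of the stretch of the path in which the bonds change. Judged by how far the bond changes have come, the transition state is early. As for the two new bonds at that place, N3-C5 and C4-C9 are about equally far along at the transition state. Does anything interrupt the way, such as an intermediate? The computed profile says that the path has a single stage.

Move on past the top and look at the same two distances again, and at what the energy has become. 49% into the stretch of the path in which the bonds change, the electronic energy at B3LYP-D3(BJ)/def2-SVP in the gas phase stands at 2.8 kcal/mol above the complex of the two partners; C4-C9 is 2.24 Å long (bond order 0.40), N3-C5 is 2.10 Å long (0.46).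

Each bond also has its own midpoint on the path. N3-C5 reaches half of its change at 51% of the stretch of the path in which the bonds change. C4-C9 reaches half of its change at 55% of that stretch.

What remains is the height of the top itself. On the path's own geometry level the calculation gives a 6.1 kcal/mol barrier in electronic energy above the complex of the two partners at B3LYP-D3(BJ)/def2-SVP in the gas phase. A second evaluation on the same geometries yields a 9.3 kcal/mol barrier in electronic energy above the complex of the two partners at ωB97M-V/def2-TZVP//B3LYP-D3(BJ)/def2-SVP in the gas phase.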